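`COC(=O)c1cn[c:7]([N:3]=[N+:8]=[N-:1])[n:6]c1`

Question: when the azide group on C7 of this ester-bearing ring closes onto the ring nitrogen N6, how high is the barrier and where does the transition state lie?

The drawn reactant has a six-membered ring that contains two nitrogens. C7 stands between these two nitrogens, and one of them is N6. On C7 hangs a chain of three nitrogens: N3 is bonded to C7, N8 stands in the middle with a formal positive charge, and N1 stands at the end with a formal negative charge. The methyl ester group sits on the ring carbon across from C7, and one ring carbon bearing hydrogen separates that position from N6. The reaction as drawn is `COC(=O)c1cn[c:7]([N:3]=[N+:8]=[N-:1])[n:6]c1>>COC(=O)c1cn[c:7]2[n:3][n:8][n:1][n:6]2c1`.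

The step drawn here, read from left to right, is an azide-tetrazole ring closure.

The drawn product has a five-membered ring fused to the six-membered one. The atoms of this new ring are C7, N3, N8, N1 and N6. The bond that forms is N6-N1, between the outer nitrogen of the chain and the ring nitrogen. C7-N3 and N8-N1 become bonds of the new ring, and the formal charges of the drawn reactant are gone. The second ring nitrogen and the ester group stand outside the new ring.

Three things are open. How high is the barrier? Where on the path does the transition state lie? How many stages does the path have?

Bond orders are Wiberg bond orders in the IAO basis. For the energies, the level is B3LYP-D3(BJ)/def2-SVP in the gas phase and the energies are given in electronic energy, unless something else is named; a barrier is counted from the minimum at the reactant end of the path.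

The distance to watch is N6-N1, which spans the gap between the ring nitrogen and the outer nitrogen of the azide chain. At 4% of the stretch of the path in which the bonds change the electronic energy at B3LYP-D3(BJ)/def2-SVP in the gas phase is 17.8 kcal/mol above the minimum at the reactant end of the path, with N6-N1 at 2.37 Å (bond order 0.10).

The next place to look is the top of the climb. In the calculation the closure has to pass a 24.8 kcal/mol barrier in electronic energy above the minimum at the reactant end of the path at B3LYP-D3(BJ)/def2-SVP in the gas phase. Beside it stands a 24.1 kcal/mol barrier in electronic energy above the minimum at the reactant end of the path at ωB97M-V/def2-TZVP//B3LYP-D3(BJ)/def2-SVP in the gas phase.

And the position of that summit? The transition state lies at 49% of the stretch of the path in which the bonds change. Judged by how far the bond changes have come, the transition state is early.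

As for the number of stages, the path has a single stage.

Now look again at the gap between N6 and N1, right beside the summit. At 50% of the stretch of the path in which the bonds change the electronic energy at B3LYP-D3(BJ)/def2-SVP in the gas phase is 24.7 kcal/mol above the minimum at the reactant end of the path, with N6-N1 at 1.92 Å (bond order 0.49). The point at 50% of that stretch is not the path's end: its energy stands 17.8 kcal/mol above the minimum at the product end of the path. The calculation gives a reaction energy in electronic energy between the minima at the two ends of the path at B3LYP-D3(BJ)/def2-SVP in the gas phase that comes to 6.9 kcal/mol.

Where on the path does the new bond reach the midpoint of its change? N6-N1 is half changed at 59% of the stretch of the path in which the bonds change.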